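`c1(c(-c2n(C(C)C)ncc2)nccc1)COc1cccnc1[CH:2]=[O:6].CC1=C(C)N(C)[C:7]N1C.CO`

C2 is the aldehyde carbon, double-bonded to O6 and attached to a pyridine ring at the carbon next to the ring nitrogen. The other neighbour of that ring carbon bears an ether oxygen. C7 sits in the ring of the tetramethylimidazolylidene between two nitrogens, each bearing a methyl group. The methanol appears on both sides of the arrow. Written out with these labels, the reaction is `c1(c(-c2n(C(C)C)ncc2)nccc1)COc1cccnc1[CH:2]=[O:6].CC1=C(C)N(C)[C:7]N1C.CO>>c1(COc2c(nccc2)[C@@H:2]([O-:6])[c:7]2n(C)c(c([n+]2C)C)C)cccnc1-c1ccnn1C(C)C.CO`.

In kind, the step is an addition of an N-heterocyclic carbene to an aldehyde, with methanol beside the oxygen.

Which bonds change? C2-C7 forms and C2-O6 becomes single. In the product O6 carries a negative charge and a ring nitrogen a positive one.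

What barrier would the structures suggest? The forecaster was given the structures, the changing bonds, the method and what was asked, and no number. The forecaster reasoned that the four methyl groups made the carbene very electron rich. It also reasoned that the electron-poor pyridine ring activated the aldehyde. It thought these factors should favour a low intrinsic barrier. The forecaster argued that in the gas phase the transition state had to pay for developing charge separation. From both effects the forecaster inferred a figure for the barrier.

What of the new bond at the saddle point? The forecaster expected it to be fairly long compared with the final single bond. It reasoned that the product in the gas phase would not lie strongly downhill, so the transition state should not be extremely early.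

Now the computed transition state. GFN2-xTB gave the bond orders, of Wiberg's kind. The computed structure has C2-C7 at 2.09 Å at the saddle point and a bond order of 0.37 for C2-C7. The carbonyl group there shows a bond order of 1.60 for C2-O6. The product has C2-C7 at 1.53 Å at the path's end. On the distance at the transition state, the blind guess of 2.05 Å for C2-C7 at the saddle point came out 0.04 Å too short.

How high is the barrier? Gas-phase electronic energy is meant, counted from the path's first minimum; in that minimum the molecules form a single complex. A neural network potential named OrbMol v2 produced both energies and geometries. The potential was built to copy ωB97M-V/def2-TZVPD. A small network trained on similar steps at the potential's target DFT level corrected the electronic energies. The reactants face a barrier of 7.4 kcal/mol. The blind guess of 8.0 kcal/mol for the barrier was 0.6 kcal/mol too high. For the whole step, the computation returns an energy of reaction of -11.8 kcal/mol from the first minimum to the last, with the products together as one complex. The start is one located arrangement of the partners, in one conformer, which need not be the lowest. Not drawn is a hydrogen bond at all three points, from a hydroxyl hydrogen of the methanol to O6.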